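Student: How far does the barrier of this ethyl shift depend on the level of theory at which it is quoted?

Tutor: Let us begin with the bonds. In `[H]/[N:2]=[N+:5](\[CH-:1]C)[CH2:9]C` the methylene carbon C9 of the ethyl group is attached to the positively charged nitrogen N5, and the neighbouring carbon C1 carries the negative formal charge. In `[H]/[N:2]=[N:5]\[CH:1](C)[CH2:9]C` the same C9 is attached to C1. So C1-C9 forms and C9-N5 breaks, and the ethyl group moves from nitrogen to the adjacent carbon. Both formal charges are gone in the product as drawn. At the saddle point C1, N5 and C9 make up a three-membered ring of reacting atoms, while N2 stays outside that ring.

The saddle point and the minima on both sides of it were optimised at B3LYP-D3(BJ)/def2-SVP in the gas phase. All other levels are single points on those geometries. That leaves open questions. How high is the barrier at the geometry's own level? What does each of the other levels give for the same step? By how much does each differ from the starting value, and what does the dispersion term contribute?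

A convention comes before any number: energies are given in electronic energy at B3LYP-D3(BJ)/def2-SVP in the gas phase, unless something else is named, and a barrier is counted from the minimum at the reactant end of the path.

Now the barriers, one level after another. According to the calculation, on the geometries optimised at B3LYP-D3(BJ)/def2-SVP, the saddle point's and those of the minima on both sides, the barrier in electronic energy above the minimum at the reactant end of the path in the gas phase comes to 58.5 kcal/mol at B3LYP-D3(BJ)/def2-SVP, 58.8 kcal/mol at B3LYP/def2-SVP, 60.5 kcal/mol at M06-2X/def2-TZVP and 59.5 kcal/mol at ωB97M-V/def2-TZVP.

The reaction energy is a separate matter. For the geometry's own level the computed value is a reaction energy of -8.5 kcal/mol in electronic energy between the minima at the two ends of the path at B3LYP-D3(BJ)/def2-SVP in the gas phase. The second level in the row gives a reaction energy of -8.1 kcal/mol in electronic energy between the minima at the two ends of the path at B3LYP/def2-SVP//B3LYP-D3(BJ)/def2-SVP in the gas phase. The next level yields a reaction energy of -11.2 kcal/mol in electronic energy between the minima at the two ends of the path at M06-2X/def2-TZVP//B3LYP-D3(BJ)/def2-SVP in the gas phase. The remaining one yields a reaction energy of -13.5 kcal/mol in electronic energy between the minima at the two ends of the path at ωB97M-V/def2-TZVP//B3LYP-D3(BJ)/def2-SVP in the gas phase.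

Then the shifts of the barrier, in the same order of levels. As for dispersion, at B3LYP-D3(BJ)/def2-SVP, in electronic energy, the D3(BJ) dispersion term moves the barrier, counted from the minimum at the reactant end of the path, by 0.3 kcal/mol, which counts as about the same. Set against B3LYP-D3(BJ)/def2-SVP, M06-2X/def2-TZVP//B3LYP-D3(BJ)/def2-SVP raises the barrier, counted from the minimum at the reactant end of the path, by 2.0 kcal/mol, both in electronic energy in the gas phase. Set against B3LYP-D3(BJ)/def2-SVP, ωB97M-V/def2-TZVP//B3LYP-D3(BJ)/def2-SVP moves the barrier, counted from the minimum at the reactant end of the path, by 1.0 kcal/mol, which counts as about the same, both in electronic energy in the gas phase.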